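On the board we have `CO[B:7](OC)[C@@H:3]1[CH:1]=[CH:4][CH:8]=[C:6]1C1OCCO1>>CO[B:7](OC)[C@:6]1(C2OCCO2)[CH:3]=[CH:1][CH:4]=[CH:8]1`. We begin on the left. The carbon ring has five members. C3 is the one saturated ring carbon, and it carries one hydrogen and a boron, B7, with two methoxy groups on it. C3 has two ring neighbours, C1 and C6. C1 carries only hydrogen, while C6 carries the acetal group, whose five-membered ring holds two oxygens. On the right the boron stands on C6 beside that acetal group, and C3 now carries only hydrogen.

Reading across, B7-C3 breaks and B7-C6 forms. C3-C1 rises to a double bond, and C8-C4 rises to a double bond. C6-C8 drops to a single bond, and C4-C1 drops to a single bond.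

The step drawn here, read from left to right, is a [1,5]-sigmatropic shift of a boryl group around a cyclopentadiene ring.

What would one expect from these structures alone? The forecaster reasoned that the empty orbital on boron should make the shift easy. The forecaster reasoned that the two methoxy groups should donate into that orbital and blunt it, and that the barrier should go up on that account. For the energy of the step, the forecaster argued that the acetal group would lose its place on a double bond. It also expected boron and acetal to end up together on one saturated carbon. It concluded that the product should lie above the reactant.

How high is the climb? We fix our terms: the level is ωB97M-V/def2-TZVP//B3LYP-D3(BJ)/def2-SVP in the gas phase and the energies are given in electronic energy, unless something else is named; a barrier is counted from the reactant at its lowest located minimum. For this shift the calculation arrives at a 21.7 kcal/mol barrier in electronic energy above the reactant at its lowest located minimum at ωB97M-V/def2-TZVP//B3LYP-D3(BJ)/def2-SVP in the gas phase. The blind forecast of 19.0 kcal/mol for the barrier in electronic energy above the reactant at its lowest located minimum at ωB97M-V/def2-TZVP//B3LYP-D3(BJ)/def2-SVP in the gas phase was 2.7 kcal/mol too low.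

Now we move the start of the count to the path itself, which gives a 17.7 kcal/mol barrier in electronic energy above the minimum at the reactant end of the path at ωB97M-V/def2-TZVP//B3LYP-D3(BJ)/def2-SVP in the gas phase.

Next we keep the structures and change the method: the barrier in electronic energy above the reactant at its lowest located minimum in the gas phase, always with the saddle point and the minima on both sides as optimised at B3LYP-D3(BJ)/def2-SVP, comes to 23.2 kcal/mol at B3LYP-D3(BJ)/def2-SVP, 20.1 kcal/mol at M06-2X/def2-TZVP, 23.1 kcal/mol at ωB97X-D/6-311+G(d,p), 22.7 kcal/mol at ωB97X-D/def2-TZVP and 21.7 kcal/mol at ωB97M-V/def2-TZVP. We can take the shifts one at a time. Set against B3LYP-D3(BJ)/def2-SVP, M06-2X/def2-TZVP//B3LYP-D3(BJ)/def2-SVP lowers the barrier, counted from the reactant at its lowest located minimum, by 3.1 kcal/mol, both in electronic energy in the gas phase. Then, on the same structures, set against B3LYP-D3(BJ)/def2-SVP, ωB97X-D/def2-TZVP//B3LYP-D3(BJ)/def2-SVP moves the barrier, counted from the reactant at its lowest located minimum, by 0.5 kcal/mol, which counts as about the same, both in electronic energy in the gas phase. The last entry completes the comparison: set against B3LYP-D3(BJ)/def2-SVP, ωB97X-D/6-311+G(d,p)//B3LYP-D3(BJ)/def2-SVP moves the barrier, counted from the reactant at its lowest located minimum, by 0.1 kcal/mol, which counts as about the same, both in electronic energy in the gas phase.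

Where does the step lead? The path ends at a 2.5 kcal/mol reaction energy in electronic energy between the minima at the two ends of the path at ωB97M-V/def2-TZVP//B3LYP-D3(BJ)/def2-SVP in the gas phase. The geometry's own method shows a 3.2 kcal/mol reaction energy in electronic energy between the minima at the two ends of the path at B3LYP-D3(BJ)/def2-SVP in the gas phase. The two sides show a 6.0 kcal/mol reaction energy in electronic energy between the separate, relaxed molecules of the two sides at ωB97M-V/def2-TZVP//B3LYP-D3(BJ)/def2-SVP in the gas phase. The blind forecast of 3.0 kcal/mol for the reaction energy in electronic energy between the separate, relaxed molecules of the two sides at ωB97M-V/def2-TZVP//B3LYP-D3(BJ)/def2-SVP in the gas phase was 3.0 kcal/mol too low.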